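`C[Se@:4](=[O:2])[C:7]1(C#N)CCCCC[CH2:8]1`

What sits at the reacting atoms, as drawn: C7 is a ring carbon carrying a cyano group and the selenium Se4, and its ring neighbour C8 is a methylene carrying H8, in `C[Se@:4](=[O:2])[C:7]1(C#N)CCCCC[CH2:8]1>>C[Se:4][OH:2].N#C[C:7]1=[CH:8]CCCCC1`. As drawn, from left to right, this step is a selenoxide syn elimination. The reactant is a cycloheptane with the cyano group and the selenoxide on one carbon, C7. Se4 bears a methyl group, the oxygen O2 and C7, and it is drawn as a stereocentre. C7 has two ring neighbours with hydrogens on them; the drawing picks C8. Three bonds change as drawn: H8-O2 forms, H8-C8 breaks and C7-Se4 breaks. At the saddle point H8, O2, Se4, C7 and C8 form a ring of five atoms. Two molecules come out. In the small selenium product, Se4 now bears the methyl group and O2, Se4-O2 drops to a single bond, and O2 bears the former H8. The other product is a cycloheptene: C8-C7 rises to a double bond, C7 now bears the cyano group and no selenium, and C8 bears one hydrogen. Barriers from the reactant at its lowest located minimum, in electronic energy, in the gas phase, on geometries optimised at B3LYP-D3(BJ)/def2-SVP. +0.6 kcal/mol: by so much this step's barrier moves from M06-2X/def2-TZVP, 22.5 kcal/mol, to ωB97M-V/def2-TZVP, 23.1 kcal/mol. Computed alike, 151 steps of its class show a median move of +0.7 kcal/mol; the middle eight tenths reach from +0.4 kcal/mol to +1.1 kcal/mol: this step lies inside that span. What to allow for on a next step of this class computed alike: 0.4 kcal/mol around the barrier at M06-2X/def2-TZVP with the class's median added, as in eight of ten or more of these steps. Left as they are, this step's two barriers are 0.6 kcal/mol apart; after the median is added the sum, 23.2 kcal/mol, stands 0.1 kcal/mol away, within the allowance. This step belongs to the 151 steps counted.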